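Bonds to make in `O=C[C:4]([CH:5]=[CH2:9])=[CH2:1].C[C:6](c1ccccc1)=[S:7]>>C[C@:6]1(c2ccccc2)[CH2:1][C:4](C=O)=[CH:5][CH2:9][S:7]1`: C1-C6 and C9-S7. The step drawn here, read from left to right, is a hetero-Diels-Alder reaction of a diene with a thiocarbonyl compound.

Left side: two molecules. The diene is `O=C[C:4]([CH:5]=[CH2:9])=[CH2:1]`, a chain of four carbons running C1, C4, C5, C9, with double bonds at C1-C4 and C5-C9 and a single bond at C4-C5. C1 and C9 are the two methylene ends of that chain. C4 carries an aldehyde group, and C5 carries one hydrogen. The thiocarbonyl compound is `C[C:6](c1ccccc1)=[S:7]`: C6 is double-bonded to S7 and bears a methyl group and a phenyl group.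

Right side: one molecule, `C[C@:6]1(c2ccccc2)[CH2:1][C:4](C=O)=[CH:5][CH2:9][S:7]1`, with a six-membered ring of five carbons and one sulfur. Read round the ring, the atoms are S7, C6, C1, C4, C5, C9, and C9 closes the ring onto S7.

On the breaking side, no atom leaves its partner. C1-C4 drops to a single bond, C5-C9 drops to a single bond, and C6-S7 drops to a single bond. C4-C5 rises to a double bond, and it is the one carbon-carbon double bond of the ring. C1 is now a ring methylene between C4 and C6, and C9 a ring methylene between C5 and S7. S7 has two carbon neighbours, C6 and C9. C6 now holds four different groups: methyl, phenyl, C1 and S7. The drawing gives it one defined configuration.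

One set of geometries, optimised at B3LYP-D3(BJ)/def2-SVP, serves both levels; all energies are electronic energies in the gas phase; each reaction energy is taken between the separate, relaxed molecules of the two sides. For this step the calculation gives a reaction energy of -41.1 kcal/mol at M06-2X/def2-TZVP and of -43.6 kcal/mol at ωB97M-V/def2-TZVP: the reaction energy shifts by -2.5 kcal/mol. Among the 160 steps counted for this class, the shift has a median of -2.8 kcal/mol, eight of ten from -4.3 kcal/mol to -1.4 kcal/mol; this step is among those counted and lies inside that span. As to a further step of the class, the class's rule gives that step's reaction energy at ωB97M-V/def2-TZVP as the one at M06-2X/def2-TZVP less 2.8 kcal/mol, give or take 1.5 kcal/mol, that span's farthest reach from its median; the margin is on the shift between the two levels alone, not on how accurate either level is; 1.5 kcal/mol of margin on a median of 2.8 kcal/mol is more than half: what carries to a further step is the direction of the shift more than its size. For this step the rule yields -41.1 kcal/mol less 2.8 kcal/mol, that is -43.9 kcal/mol, against -43.6 kcal/mol at ωB97M-V/def2-TZVP, 0.3 kcal/mol away, inside the margin; the rule aside, 2.5 kcal/mol separates the value at M06-2X/def2-TZVP from the value at ωB97M-V/def2-TZVP.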